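Take the structures first, `CC(C)(C)[C:7]#[N+:5][N-:8]C.C[C:9]#[CH:1]>>CC(C)(C)[c:7]1[n:5][n:8](C)[cH:1][c:9]1C`: what sits on the atoms that react? C7 carries a tert-butyl group. N8 carries a methyl group, and N5 stands between them with no group of its own. On the alkyne, C9 carries a methyl group and C1 carries one hydrogen. Which bonds must form? C7-C9 forms and N8-C1 forms. As drawn, C7-N5 and C9-C1 are triple bonds, and both end up inside the ring of the product. That ring has five members, and the tert-butyl and methyl groups stand on neighbouring ring carbons.

As drawn, from left to right, this step is a 1,3-dipolar cycloaddition of a nitrile imine to an alkyne.

What would you forecast from this alone? The forecaster reasoned that both new bonds should form in one transition state. It reasoned that the frontier orbitals of the dipole sit close to those of a simple alkyne, and that a plain alkyne should therefore still react readily. The forecaster expected the tert-butyl group beside the methyl-bearing C9 to push the barrier up. The forecaster expected the slight donation from that methyl group to make C9 a poorer partner as well. And the energy of the whole step? The forecaster reasoned that trading two pi bonds for two sigma bonds should take the step steeply downhill. It expected the contact between the tert-butyl and methyl groups to trim that release only slightly.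

Now for the numbers, and first the footing: here the level is ωB97M-V/def2-TZVP//B3LYP-D3(BJ)/def2-SVP in the gas phase, energies are told in electronic energy and a barrier is measured from the complex of the two partners, save where something else is named. The saddle point of this step stands at a barrier of 14.5 kcal/mol above the complex of the two partners, in electronic energy at ωB97M-V/def2-TZVP//B3LYP-D3(BJ)/def2-SVP in the gas phase. As for the height of this saddle point, the blind forecast of 13.0 kcal/mol for the barrier in electronic energy above the complex of the two partners at ωB97M-V/def2-TZVP//B3LYP-D3(BJ)/def2-SVP in the gas phase turned out 1.5 kcal/mol too low, which counts as a hit.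

But is that the only way to quote the climb? Walk with me through the kinds of energy. Your first stop is a barrier of 14.8 kcal/mol above the complex of the two partners, in electronic energy with zero-point energy at ωB97M-V/def2-TZVP//B3LYP-D3(BJ)/def2-SVP in the gas phase. Next along the way comes a barrier of 13.6 kcal/mol above the complex of the two partners, in enthalpy at ωB97M-V/def2-TZVP//B3LYP-D3(BJ)/def2-SVP in the gas phase.

The next kind is the one that a rate expression takes up, the cost of reaching the transition state at a given temperature.

The harmonic treatment comes to a barrier of 18.3 kcal/mol above the complex of the two partners, in free energy (harmonic, 1 atm) at ωB97M-V/def2-TZVP//B3LYP-D3(BJ)/def2-SVP in the gas phase. The treatment of the low modes brings a barrier of 16.7 kcal/mol above the complex of the two partners, in free energy (low modes after Grimme, 1 atm) at ωB97M-V/def2-TZVP//B3LYP-D3(BJ)/def2-SVP in the gas phase. What about the standard state? The harmonic treatment now stands at a barrier of 18.3 kcal/mol above the complex of the two partners, in free energy (harmonic, 1 M) at ωB97M-V/def2-TZVP//B3LYP-D3(BJ)/def2-SVP in the gas phase. The low-mode treatment now stands at a barrier of 16.7 kcal/mol above the complex of the two partners, in free energy (low modes after Grimme, 1 M) at ωB97M-V/def2-TZVP//B3LYP-D3(BJ)/def2-SVP in the gas phase.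

Where does the step lead? The path ends in a reaction energy that comes to -101.1 kcal/mol between the minima at the two ends of the path, in electronic energy at B3LYP-D3(BJ)/def2-SVP in the gas phase. The same two minima show a reaction energy that comes to -104.5 kcal/mol between the minima at the two ends of the path, in electronic energy at ωB97M-V/def2-TZVP//B3LYP-D3(BJ)/def2-SVP in the gas phase. The blind forecast of -77.0 kcal/mol for the reaction energy in electronic energy between the minima at the two ends of the path at ωB97M-V/def2-TZVP//B3LYP-D3(BJ)/def2-SVP in the gas phase turned out 27.5 kcal/mol too high.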